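`C[C:6]1(C)[CH:3]=[CH:2][CH:5]=[CH:7][S:1]1>>C[C:6](C)=[CH:3]/[CH:2]=[CH:5]\[CH:7]=[S:1]`

`C[C:6]1(C)[S:1][CH:7]=[CH:5][CH:2]=[C:3]1C1CCC1>>C[C:6](C)=[C:3](C1CCC1)/[CH:2]=[CH:5]\[CH:7]=[S:1]`

The pair shown is made of two reactions of a single class: from left to right as drawn, a six-electron ring opening of a 2H-thiopyran, in which the bond from sulfur to the saturated ring carbon breaks, to an open-chain thiocarbonyl compound with a cis middle double bond each time.

The hydrogen member and the cyclobutyl member have the same ring and the same bond changes. On the left-hand side of each stands a six-membered ring of one sulfur atom and five carbon atoms, with two methyl groups on its saturated carbon. In this ring S1 is bonded to C6 and to C7, and the double bonds lie between C3 and C2 and between C5 and C7. On the right-hand side stands an open chain with the atoms in the order C6, C3, C2, C5, C7, S1, so that C6 with its two methyl groups forms one end and S1 the other. The bond S1-C6 is gone; it is the one bond that breaks, and no new connection between atoms appears. S1-C7 rises to a double bond, as do C6-C3 and C2-C5. C3-C2 drops to a single bond, and so does C5-C7. The changed group stands on C3: a hydrogen atom in the hydrogen member, a cyclobutyl ring joined through one of its carbon atoms in the cyclobutyl member. On both sides C3 is itself an atom whose bonds change, and it is next to C6.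

Lower means further towards the negative; at 1.0 kcal/mol or less apart, two reaction energies are too close to call; at neither level is a structure relaxed again: reactants and products stand as optimised at B3LYP-D3(BJ)/def2-SVP; only the level changes; the reaction energies stay electronic and in the gas phase; for both members the reaction energy is taken between the reactant and the product, each at its lowest located minimum, right-hand side less left-hand side.

At B3LYP-D3(BJ)/def2-SVP the reaction energy of the hydrogen member is 10.9 kcal/mol and that of the cyclobutyl member 17.8 kcal/mol; the two differ by 6.9 kcal/mol, with the hydrogen member the lower.

At B3LYP-D3(BJ)/def2-TZVP the hydrogen member shows a reaction energy of 10.0 kcal/mol, the cyclobutyl member one of 16.7 kcal/mol; the hydrogen member's reaction energy is the lower of the two, by 6.7 kcal/mol.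

The difference, the cyclobutyl member's reaction energy less the hydrogen member's, is what a formal exchange would cost or give: the cyclobutyl member's reaction forwards together with the hydrogen member's backwards.

The hydrogen member's reaction energy shifts by -0.9 kcal/mol between B3LYP-D3(BJ)/def2-SVP and B3LYP-D3(BJ)/def2-TZVP; the cyclobutyl member's shifts by -1.1 kcal/mol; that takes the difference from +6.9 kcal/mol to +6.7 kcal/mol: a change of 0.2 kcal/mol.

The count for this class covers 263 pairs built from 242 reactions: the median sizes are 0.6 kcal/mol for the shift of a reaction energy and 0.4 kcal/mol for the change of a difference; in eight pairs out of ten the change stays at 0.7 kcal/mol or less; 222 pairs can be ranked at B3LYP-D3(BJ)/def2-SVP, and at B3LYP-D3(BJ)/def2-TZVP the ranking is unchanged in 216, reversed in none and lost, as too close, in 6; this pair was itself counted.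

For one more pair from the class, estimate the difference at B3LYP-D3(BJ)/def2-TZVP by the one at B3LYP-D3(BJ)/def2-SVP; eight times out of ten the two lie within 0.7 kcal/mol; the ranking is kept in 216 of 222 ranked pairs; one reaction energy alone shifts by 0.6 kcal/mol in the median, more than the 0.4 kcal/mol of a difference but short of double; agreement between the two settings is counted; the accuracy of either level is a separate matter.

Held against that rule, this pair's difference changes by 0.2 kcal/mol, within the rule's 0.7 kcal/mol; at B3LYP-D3(BJ)/def2-SVP as at B3LYP-D3(BJ)/def2-TZVP, the lower reaction energy belongs to the hydrogen member.

How often such an estimate holds was counted on some computed cases of the class; for further cases it may hold less often.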